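`O=[c:6]1[o:2][c:4](-c2ccccc2Cl)[n:5][s:3]1>>O=[C:6]=[O:2].Clc1ccccc1[C:4]#[N+:5][S-:3]`

`C[c:4]1[n:5][s:3][c:6](=O)[o:2]1>>C[C:4]#[N+:5][S-:3].O=[C:6]=[O:2]`

As drawn, from left to right, either reaction is a loss of carbon dioxide from a 1,3,4-oxathiazol-2-one to a nitrile sulfide.

In both the 2-chlorophenyl member and the methyl member the reactant holds the same five-membered ring, and its atoms carry the same labels in the two drawings. Around the ring, C6 is bonded to O2, O2 to C4, C4 to N5, N5 to S3 and S3 back to C6. C6 also bears a carbonyl oxygen outside the ring. Two ring bonds break: C4-O2 and S3-C6. No new bond forms between separate atoms; the ring opens at these two points into two fragments. One fragment holds C6, O2 and the carbonyl oxygen: C6-O2 rises to a double bond, and this product is carbon dioxide. The other fragment is an open chain of C4, N5 and S3: C4-N5 is drawn as a triple bond, N5 carries a formal positive charge and S3 a formal negative charge. The one group that is changed stands directly on C4, an atom that loses a bond: a 2-chlorophenyl ring in the 2-chlorophenyl member, with its chlorine on the ring carbon next to the point of attachment, and a methyl group in the methyl member. This group stays on C4 in the nitrile sulfide.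

Which barrier is the lower is said only for gaps over 1.0 kcal/mol; the barriers are given in electronic energy, all of them at B3LYP-D3(BJ)/def2-SVP; the energies in both media rest on the geometries optimised in the gas phase; a barrier means, for both members, the height above the reactant at its lowest located minimum.

In the gas phase one finds a barrier of 31.0 kcal/mol for the 2-chlorophenyl member and of 33.5 kcal/mol for the methyl member: the two lie 2.5 kcal/mol apart, and the 2-chlorophenyl member has the lower barrier.

The 2-chlorophenyl member comes to a barrier of 30.4 kcal/mol in a conductor-like polarizable continuum model of acetonitrile, the methyl member to one of 30.8 kcal/mol: 0.4 kcal/mol apart, and so too close to call.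

Between the gas phase and the conductor-like model of acetonitrile the two barriers move by -0.6 kcal/mol (the 2-chlorophenyl member) and -2.7 kcal/mol (the methyl member): the gap (the methyl member's barrier less the 2-chlorophenyl member's) goes from +2.5 kcal/mol to +0.4 kcal/mol and so moves by 2.1 kcal/mol.

Among 189 counted pairs that 157 reactions of the class form, a barrier's move has a median size of 1.1 kcal/mol, a gap's move one of 0.5 kcal/mol, and eight of ten gaps move by no more than 1.3 kcal/mol; the order that is called in the gas phase, in 73 pairs, stands in the conductor-like model of acetonitrile in 51, is turned round in none and is too close to call in 22; the count takes in this pair too.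

If a further pair of this class is in question, carry the gap over from the gas phase to the conductor-like model of acetonitrile unchanged and allow 1.3 kcal/mol, which covers eight cases of ten; the barriers themselves move at least twice as far: 1.1 kcal/mol in the median against 0.5 kcal/mol; none of these numbers says how accurate the continuum model is.

With 2.1 kcal/mol, the move of this pair's gap lies beyond the allowance of 1.3 kcal/mol; the 2-chlorophenyl member has the lower barrier in the gas phase; in the conductor-like model of acetonitrile the two are too close to call.

How often such an estimate holds was counted on some computed cases of the class; for further cases it may hold less often.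

B3LYP-D3(BJ)/def2-SVP puts the gas-phase barriers too low: on the same geometries ωB97M-V/def2-TZVP gives 38.3 kcal/mol for the 2-chlorophenyl member and 40.1 kcal/mol for the methyl member.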